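Look at the drawing with me and ask what sits at the atoms that react: `CO[C:3]([CH:4]=[CH2:8])=[CH2:2].C[C:7](C)=[S:1]>>CO[C:3]1=[CH:4][CH2:8][S:1][C:7](C)(C)[CH2:2]1`. The step drawn here, read from left to right, is a hetero-Diels-Alder reaction of a diene with a thiocarbonyl compound. Who are the two partners? On the left you have `[CH2:8]=[CH:4][C:3](=[CH2:2])OC`, a chain of four carbons with one double bond between C2 and C3 and another between C4 and C8. C2 and C8 are its two methylene ends, and a methoxy group sits on C3, next to C2 and two atoms away from C8. The thiocarbonyl compound is `C[C:7](C)=[S:1]`: carbon C7 carries two methyl groups and a double bond to sulfur S1. And on the right? You find one molecule, `CO[C:3]1=[CH:4][CH2:8][S:1][C:7](C)(C)[CH2:2]1`, with a six-membered ring of five carbons and one sulfur. Which bonds are new? There are two. C2-C7 forms at the methylene end next to the methoxy carbon, joining it to the carbon that bears the two methyl groups. C8-S1 forms at the other methylene end, joining it to the sulfur. Which bonds are gone? The drawing shows no bond that breaks outright, but three double bonds are lost as such. C2-C3 drops to a single bond, C4-C8 drops to a single bond, and C7-S1 drops to a single bond. C3-C4 rises to a double bond, and the methoxy group on C3 now stands on that new double bond. The class is one in which two molecules become one; the two reaction energies told here are taken between the separate, relaxed molecules of the two sides, as the product side's energy less the reactant side's; geometries, harmonic frequencies and energies are all computed at B3LYP-D3(BJ)/def2-SVP in the gas phase. The correction of this step is +4.6 kcal/mol: its reaction energy is -38.2 kcal/mol in electronic energy and -33.6 kcal/mol with zero-point energy. Joining two molecules into one turns part of their free motion into vibrations; each vibration holds zero-point energy even at absolute zero, and the product side carries more of that energy: the surplus is the correction. Over 30,156 computed steps of every class in which two molecules become one (up to 28 non-hydrogen atoms), the correction has a median of +4.5 kcal/mol, and four in five lie between +3.4 kcal/mol and +5.6 kcal/mol; where no class is known, the rule by the count of molecules serves: add 4.5 kcal/mol to the electronic reaction energy and keep a margin of 1.1 kcal/mol. That margin comes from the classes counted, most of them cycloadditions, and holds less often outside them. Within the class, over 160 counted steps, the correction has its median at +3.9 kcal/mol; +3.1 kcal/mol to +4.7 kcal/mol holds four of five; this step lies inside that range. The class's rule gives a further step's reaction energy with zero-point energy as its electronic reaction energy plus 3.9 kcal/mol, and its margin is 0.8 kcal/mol, that range's farthest reach from its median, which covers at least four in five of the counted steps; such a margin covers the correction alone and says nothing of how accurate either reaction energy is. Here the rule by the count of molecules yields -33.7 kcal/mol and the calculation -33.6 kcal/mol: a gap of 0.1 kcal/mol, inside that rule's margin of 1.1 kcal/mol. Worked with the class's median, -38.2 kcal/mol plus 3.9 kcal/mol comes to -34.3 kcal/mol, which lies 0.7 kcal/mol from the computed -33.6 kcal/mol, inside the class's margin of 0.8 kcal/mol; here the rule by the count of molecules comes nearer.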